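A: Take the drawing first: `C[Si](C)(C)O/[CH:2]=[CH:6]/[CH2:9][SiH2:8]C>>C[Si](C)(C)O[C@@H:2]([SiH2:8]C)[CH:6]=[CH2:9]`. On the left, C2 carries a hydrogen and the trimethylsilyloxy group, and it is double-bonded to C6. C6 leads on to the methylene carbon C9, and C9 holds Si8, a silicon with one methyl group and two hydrogens.

B: And on the right?

A: Si8 now sits on C2, the carbon that keeps the oxygen, so C2 bears oxygen, silicon and hydrogen. C6 and C9 make up a vinyl group with a methylene end. Si8-C2 forms and Si8-C9 breaks. C6-C2 drops to a single bond, and C9-C6 rises to a double bond.

B: So the silicon crosses a chain of three carbons.

A: The step drawn here, read from left to right, is a 1,3-silyl shift of an allylsilane.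

B: Then what is open? How high is the saddle point of this step? How far does that figure move with the method, on unchanged geometries? What does a continuum solvent do to it? And where does the path end?

A: We need a convention for the energies. What follows is electronic energy at ωB97M-V/def2-TZVP on geometries from B3LYP-D3(BJ)/def2-SVP in the gas phase wherever nothing else is named, with each barrier counted from the reactant at its lowest located minimum. For this step the calculation gives a barrier of 54.9 kcal/mol in electronic energy above the reactant at its lowest located minimum at ωB97M-V/def2-TZVP//B3LYP-D3(BJ)/def2-SVP in the gas phase.

B: What do the other methods give on those same structures?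

A: Keeping the structures of the saddle point and of the minima on both sides as B3LYP-D3(BJ)/def2-SVP gave them, the barrier in electronic energy above the reactant at its lowest located minimum in the gas phase is 56.8 kcal/mol at B3LYP-D3(BJ)/def2-SVP, 55.9 kcal/mol at M06-2X/6-31G(d), 54.6 kcal/mol at PBE0-D3(BJ)/def2-SVP, 55.7 kcal/mol at ωB97X-D/def2-TZVP and 54.9 kcal/mol at ωB97M-V/def2-TZVP.

B: Measure them against the method that made the geometries. Start with the smallest basis set among the newcomers.

A: In electronic energy in the gas phase, the change from B3LYP-D3(BJ)/def2-SVP to M06-2X/6-31G(d)//B3LYP-D3(BJ)/def2-SVP moves the barrier, counted from the reactant at its lowest located minimum, by 0.9 kcal/mol, which counts as about the same.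

B: The other functional with that small basis?

A: In electronic energy in the gas phase, the change from B3LYP-D3(BJ)/def2-SVP to PBE0-D3(BJ)/def2-SVP//B3LYP-D3(BJ)/def2-SVP lowers the barrier, counted from the reactant at its lowest located minimum, by 2.2 kcal/mol.

B: And the range-separated one with dispersion correction?

A: In electronic energy in the gas phase, the change from B3LYP-D3(BJ)/def2-SVP to ωB97X-D/def2-TZVP//B3LYP-D3(BJ)/def2-SVP lowers the barrier, counted from the reactant at its lowest located minimum, by 1.1 kcal/mol.

B: Now the continuum solvents, one at a time.

A: Going from the gas phase to a conductor-like polarizable continuum model of acetonitrile at B3LYP-D3(BJ)/def2-SVP, in electronic energy, lowers the barrier, counted from the reactant at its lowest located minimum, by 1.2 kcal/mol.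

B: The same solvent with the second model?

A: Going from the gas phase to the SMD (solvation model based on density) continuum model of acetonitrile at B3LYP-D3(BJ)/def2-SVP, in electronic energy, lowers the barrier, counted from the reactant at its lowest located minimum, by 1.4 kcal/mol.

B: What about the other solvent?

A: Going from the gas phase to a conductor-like polarizable continuum model of toluene at B3LYP-D3(BJ)/def2-SVP, in electronic energy, moves the barrier, counted from the reactant at its lowest located minimum, by 0.7 kcal/mol, which counts as about the same.

B: And its second model?

A: Going from the gas phase to the SMD (solvation model based on density) continuum model of toluene at B3LYP-D3(BJ)/def2-SVP, in electronic energy, moves the barrier, counted from the reactant at its lowest located minimum, by 0.4 kcal/mol, which counts as about the same.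

B: That leaves the far end of the path, where silicon sits on C2. Where does the step lead?

A: The step has an 8.3 kcal/mol reaction energy in electronic energy between the minima at the two ends of the path at B3LYP-D3(BJ)/def2-SVP in the gas phase. The calculation also gives a 7.3 kcal/mol reaction energy in electronic energy between the minima at the two ends of the path at ωB97M-V/def2-TZVP//B3LYP-D3(BJ)/def2-SVP in the gas phase.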